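Two bonds have to break in `C[n:9]1[n:1][n:6][c:8](-c2ccc(Br)o2)[n:7]1>>C[N-:9][N+:7]#[C:8]c1ccc(Br)o1.[N:1]#[N:6]`: C8-N6 and N9-N1, and no bond is drawn as forming between atoms that were apart. The reactant is a tetrazole, a five-membered ring of four nitrogen atoms and one carbon atom. The ring runs from N9 through N1, N6, C8 and N7 back to N9. A methyl group sits on N9, the ring atom between N1 and N7. C8, the ring's sole carbon, lies between N6 and N7 and bears a furan ring, attached through a furan carbon adjacent to the furan oxygen. The other carbon adjacent to that oxygen carries a bromine atom. The two breaks open the ring at two places and split it into two molecules. N1 and N6 leave as dinitrogen, with a triple bond between them. In the other product the chain of C8, N7 and N9 is open: C8-N7 is drawn as a triple bond, with a formal positive charge on N7 and a formal negative charge on N9.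

Of this reaction's class 48 reactions are computed by us and summarised on a card (the numbers of one class's reactions, counted together); each is, as drawn, a loss of dinitrogen from a 2-substituted tetrazole to a nitrile imine; all of them start from a 2-methyltetrazole whose position 5 bears a furan-2-yl ring with a group at its own position 5. Electronic energies throughout, at ωB97M-V/def2-TZVP//B3LYP-D3(BJ)/def2-SVP in the gas phase; barriers are measured from the minimum at the reactant end of the path. The barriers on the card centre on a median of 51.4 kcal/mol and, for eight of ten, stay between 50.6 kcal/mol and 52.1 kcal/mol. As an estimate for a member left out, the median of the others has a mean absolute error of 0.5 kcal/mol; for 100% of the members it lies within two kcal/mol. For this reaction the estimate, the median of the other members, is 51.4 kcal/mol. Computed for this reaction itself, the barrier is 51.5 kcal/mol. Held against the range that eight in ten of the card's barriers fill, this barrier lies inside it. Estimate and calculation lie 0.1 kcal/mol apart, the estimate too low; on the mean the card errs by 0.5 kcal/mol, so this miss is the smaller. At the saddle point, for C8-N6 eight of ten of the card's reactions have 1.80 Å to 1.81 Å, the card estimates 1.81 Å, and the calculation gives 1.80 Å; for N9-N1 eight of ten of the card's reactions have 2.07 Å to 2.13 Å, the card estimates 2.10 Å, and the calculation gives 2.09 Å.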